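The forecaster could see the drawn structures and the list of bonds that change, and it could see no number of the calculation. The step as drawn is `C[C:3](C)=[CH2:8].[H]/[N:4]=[CH:2]\C[CH2:5]N>>C[C:3](C)([NH:4][CH:2]1C[CH:5]1N)[CH3:8]`. Partner A is `[H]/[N:4]=[CH:2]\C[CH2:5]N`, which bears H5, C2, N4 and C5, and partner B is `[CH2:8]=[C:3](C)C`, which bears C3 and C8.

In partner A, N4 is doubly bonded to C2 and carries one hydrogen. C2 is joined through a methylene carbon to C5, and C5 bears an amino group and H5. In partner B, C3 carries two methyl groups and is doubly bonded to the methylene end C8. The product needs three new bonds: C3-N4 joins the partners, C8-H5 takes up the hydrogen, and C2-C5 closes a three-membered ring with that methylene carbon. C5-H5 breaks, and C2-N4 and C3-C8 each drop to a single bond.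

The forecaster reasoned that all these changes would happen in one event around a closed loop of six atoms. It thought the loop would have to bend sharply at C2 to close the new ring. The forecaster thought that the amino group on C5 would loosen H5 somewhat, but that this would not make the transfer cheap. It reasoned that trading two double bonds for single bonds should be favourable, but that the cost of the new ring would eat that gain. The forecaster concluded that the transition state should sit centrally on the path. The forecaster guessed a figure for the barrier from the cost of that ring and that transfer. The forecaster pictured H5 in mid-transfer at the transition state, and it expected C2-C5 to be still long but clearly forming.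

The calculation locates a saddle point with a single imaginary frequency of 814i cm-1. On the receiving side of the hydrogen, the optimised structure has C8-H5 at 1.27 Å at the transition state. The forecast of 1.45 Å for C8-H5 came out 0.18 Å too long. The product end has C8-H5 at 1.10 Å at the product end of the path. For the bond being given up, the path starts with C5-H5 at 1.11 Å at the reactant end of the path and reaches C5-H5 at 1.61 Å at the transition state.

The ring bond ends the path with C2-C5 at 1.53 Å at the product end of the path, and the saddle point has C2-C5 at 2.23 Å at the transition state. The forecast of 2.15 Å for C2-C5 came out 0.08 Å too short, which counts as a hit. The bond that joins the partners appears with C3-N4 at 2.14 Å and C3-N4 at 1.47 Å at the product end of the path. For the separate partners, the gap from the HOMO of partner B to the LUMO of partner A at B3LYP-D3(BJ)/def2-SVP, 6.5 eV, is smaller than the gap from the HOMO of partner A to the LUMO of partner B at B3LYP-D3(BJ)/def2-SVP, 7.1 eV.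

Now the electrons. The bond orders are of Wiberg's kind, in the IAO basis and the charges are IAO charges, at B3LYP-D3(BJ)/def2-SVP. The two drawn double bonds appear with a bond order of 1.66 for C2-N4 at the transition state and a bond order of 1.29 for C3-C8. Charge moves between the partners as well: partner A has given up 0.04 e of charge at the transition state, and partner B has taken up 0.04 e of charge at the transition state.

With that measure in hand, how far has each bond come? C5-H5 stands at 67% of its change in bond order at the transition state, and C8-H5 stands at 62% of its change in bond order. At the other two bonds, C2-C5 stands at 23% of its change in bond order, and C3-N4 stands at 34% of its change in bond order. On average the four forming and breaking bonds stand at 47% of their change in bond order. The blind forecast that the transition state would be central holds: the transition state is central.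

The two bonds to the hydrogen deserve a second look. Along the path C5-H5 and C8-H5 change together. Set against the ring closure, along the path C8-H5 changes before C2-C5. The imaginary mode can be asked the same question. Of the stretching of the four forming and breaking bonds in the imaginary mode, C5-H5 makes up 56%. Of the stretching of the four forming and breaking bonds in the imaginary mode, C2-C5 makes up 0%.

That leaves the energy of the step. What follows is electronic energy at ωB97M-V/def2-TZVP on geometries from B3LYP-D3(BJ)/def2-SVP in the gas phase wherever nothing else is named, with each barrier counted from the complex of the two partners. For the whole step the calculation gives a reaction energy of -1.7 kcal/mol in electronic energy between the minima at the two ends of the path at ωB97M-V/def2-TZVP//B3LYP-D3(BJ)/def2-SVP in the gas phase. The climb to the saddle point comes out as a 69.9 kcal/mol barrier in electronic energy above the complex of the two partners at ωB97M-V/def2-TZVP//B3LYP-D3(BJ)/def2-SVP in the gas phase. The blind forecast of 52.0 kcal/mol for the barrier in electronic energy above the complex of the two partners at ωB97M-V/def2-TZVP//B3LYP-D3(BJ)/def2-SVP in the gas phase came out 17.9 kcal/mol too low.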